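In `C[CH:7]=[O:5].[H]/N=[CH:2]/[O:4]N>>[H]/N=[CH:2]/[O:5][CH:7](C)[O:4]N`, the bonds to be made are C7-O4 and O5-C2, and the bond to be broken is C2-O4. The steps classed with this one are steps that start from two molecules, taken from a public data set and computed anew; they share one pattern of bonds with it: two carbon-oxygen bonds form, a carbon-oxygen bond breaks and a carbon-oxygen double bond becomes a single bond. The class takes in which changing bonds share an atom and leaves out all else in a structure; in size the members go up to 10 non-hydrogen atoms. The aldehyde `C[CH:7]=[O:5]` is acetaldehyde: its carbonyl carbon C7 is double-bonded to O5 and carries a methyl group and one hydrogen. The other molecule, `[H]/N=[CH:2]/[O:4]N`, is a small open chain. Its C2 bears one hydrogen, a double bond to a nitrogen that carries a hydrogen of its own, and the single bond to O4; O4 in turn is bonded to the nitrogen of an amino group. The carbonyl group of the aldehyde supplies two of the reacting atoms, and the C2-O4 link of the chain supplies the other two. C7-O5 drops to a single bond. At the saddle point the reacting atoms C7, O5, C2 and O4 form a ring of four atoms. The new bonds of the product `[H]/N=[CH:2]/[O:5][CH:7](C)[O:4]N` give C7 two oxygens, O4 with its amino group and O5 with its link to the imine carbon, beside the methyl group and the hydrogen. C2 now bears O5 where it bore O4. Barriers from the separated molecules, in electronic energy, in the gas phase, on geometries optimised at B3LYP-D3(BJ)/def2-SVP. The barrier of this step: 42.8 kcal/mol at B3LYP-D3(BJ)/def2-SVP; 44.8 kcal/mol at ωB97M-V/def2-TZVP; the move, +2.0 kcal/mol. The 102 steps of its class computed alike show +2.9 kcal/mol in the median for that change, eight of ten between +1.4 kcal/mol and +4.6 kcal/mol: this step lies inside that span. What carries over to a next step computed alike is the barrier at B3LYP-D3(BJ)/def2-SVP plus the class's median, with an allowance of 1.7 kcal/mol, as an estimate of the barrier at ωB97M-V/def2-TZVP: in the class itself that held for eight of ten or more of the steps. If nothing is added, this step's barrier at B3LYP-D3(BJ)/def2-SVP is 2.0 kcal/mol off the one at ωB97M-V/def2-TZVP; the class's median added gives a sum of 45.7 kcal/mol, 0.9 kcal/mol away: within the allowance. The 102 steps counted include this step.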